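The reactant end of the path holds a single molecule, `C[N+:2](C)([O-:6])[CH:5]1CC(C(F)(F)F)(C(F)(F)F)[CH2:8]1`, and the discussion of this case starts from its connectivity. Its ring contains four carbon atoms. C5 is a ring carbon and bears N2, a formally positive nitrogen that carries two methyl groups and the formally negative oxygen O6. C8, the ring neighbour of C5, bears H8 and is bonded in turn to the ring carbon with the two trifluoromethyl groups. The remaining ring atom is a methylene carbon that joins that same carbon to C5.

The step leads to two molecules: `C[N+:2](C)([O-:6])[CH:5]1CC(C(F)(F)F)(C(F)(F)F)[CH2:8]1>>C[N:2](C)[OH:6].FC(F)(F)C1(C(F)(F)F)C[CH:5]=[CH:8]1`. As drawn, from left to right, this step is a Cope elimination. On the right, `C[N:2](C)[OH:6]` holds N2 and O6 with the former H8 now on O6, and `FC(F)(F)C1(C(F)(F)F)[CH:8]=[CH:5]C1` retains the four-membered ring with C5 and C8 joined by a double bond. Reading the two sides against each other, one bond forms and two break: H8-O6 forms, while H8-C8 and C5-N2 break. C8-C5 rises to a double bond. The carbon with the two trifluoromethyl groups takes no part in these drawn changes.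

Two conventions apply to the account of the path. The level is B3LYP-D3(BJ)/def2-SVP in the gas phase, the energies are given in electronic energy and a barrier is counted from the minimum at the reactant end of the path, unless something else is named. Bond orders are Wiberg bond orders in the IAO basis.

The bonds to watch on the climb are H8-O6, H8-C8 and C5-N2. 25% of the way along the stretch of the path in which the bonds change, the electronic energy at B3LYP-D3(BJ)/def2-SVP in the gas phase lies 16.8 kcal/mol above the minimum at the reactant end of the path; H8-O6 measures 1.57 Å (bond order 0.16), H8-C8 measures 1.14 Å (0.75), C5-N2 measures 1.88 Å (0.63).

Where does the transition state lie? 35% of the stretch of the path in which the bonds change lies before the transition state. For the saddle point itself, the calculation gives a barrier of 23.5 kcal/mol in electronic energy above the minimum at the reactant end of the path at B3LYP-D3(BJ)/def2-SVP in the gas phase. Beside it stands a barrier of 29.9 kcal/mol in electronic energy above the minimum at the reactant end of the path at ωB97M-V/def2-TZVP//B3LYP-D3(BJ)/def2-SVP in the gas phase.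

Do H8-C8 and H8-O6 change together or one after the other? Along the path H8-C8 and H8-O6 change together. And which of these two bonds to H8 has come further at the transition state? At the transition state, H8-C8 and H8-O6 are about equally far along. How much of the change in bond order has taken place at the transition state? The three forming and breaking bonds have made 55% of their change in bond order at the transition state, on average: by that measure (under 40% early, over 60% late) it is central; where it lies on the way, in per cent of the stretch, is another measure. Along the path the bonds change in one stage.

On the far side of the saddle point, the same three bonds, H8-O6, H8-C8 and C5-N2, are again the ones to read. 97% of the way along the stretch of the path in which the bonds change, the electronic energy at B3LYP-D3(BJ)/def2-SVP in the gas phase lies 13.5 kcal/mol above the minimum at the reactant end of the path; H8-O6 measures 0.98 Å (bond order 0.81), H8-C8 measures 2.10 Å (0.05), C5-N2 measures 2.53 Å (0.09). The path goes on beyond the point at 97% of that stretch: the energy there is still 3.7 kcal/mol above the minimum at the product end of the path. The calculation finds a reaction energy of 9.8 kcal/mol in electronic energy between the minima at the two ends of the path at B3LYP-D3(BJ)/def2-SVP in the gas phase.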